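The groups on the reacting atoms can be read straight from the drawing: `FC(F)(F)[C:5]([CH:8]=[C:3]=[O:6])=[O:10].COC(OC)[C:1](C)=[O:4]>>COC(OC)[C@:1]1(C)[O:10][C:5](C(F)(F)F)=[CH:8][C:3](=[O:6])[O:4]1`. In the oxoketene `FC(F)(F)[C:5]([CH:8]=[C:3]=[O:6])=[O:10]`, C5 carries a trifluoromethyl group and the carbonyl oxygen O10, and its remaining neighbour is C8, a carbon with one hydrogen. C8 is doubly bonded to C3, and C3 is doubly bonded to O6, which makes up the ketene end of the molecule. In the carbonyl compound `COC(OC)[C:1](C)=[O:4]`, the carbonyl carbon C1 holds O4, a methyl group and a dimethoxymethyl group, whose carbon bears two methoxy groups.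

As drawn, from left to right, this step is a [4+2] cycloaddition of an alpha-oxoketene with a carbonyl compound to a 1,3-dioxin-4-one.

Two new bonds appear on the product side, and both join carbon to oxygen. O10-C1 forms between the oxoketene's carbonyl oxygen and the other molecule's carbonyl carbon. C3-O4 forms between the central ketene carbon and the other molecule's carbonyl oxygen. The new ring has six atoms: C1, O10, C5, C8, C3 and O4. O10-C5 drops to a single bond. C8-C3 drops to a single bond, and C1-O4 drops to a single bond as well. C5-C8 rises to a double bond, and this is the one carbon-carbon double bond of the ring.

The product is `COC(OC)[C@:1]1(C)[O:10][C:5](C(F)(F)F)=[CH:8][C:3](=[O:6])[O:4]1`, a single molecule that holds every atom of the two reactants. Its C1 is bonded to two ring oxygens, the methyl group and the dimethoxymethyl group, and the drawing gives this carbon a defined configuration. C5 bears the trifluoromethyl group, and C3 is a ring carbonyl carbon with O6 as its oxygen.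

Both levels are run on one set of geometries, from B3LYP-D3(BJ)/def2-SVP; reaction energies are differences between the separate, relaxed molecules of the two sides; electronic energies in the gas phase are used throughout. For this step the calculation gives a reaction energy of -24.3 kcal/mol at B3LYP/def2-SVP and of -31.4 kcal/mol at B3LYP-D3(BJ)/def2-SVP: a shift of -7.1 kcal/mol. In this class, with 473 steps counted, the median shift is -6.1 kcal/mol and eight of ten fall between -7.6 kcal/mol and -4.3 kcal/mol; this step is among those counted and lies inside that span. As to a further step of the class, take 6.1 kcal/mol off its reaction energy at B3LYP/def2-SVP to estimate the one at B3LYP-D3(BJ)/def2-SVP, usually to within 1.8 kcal/mol (how far that span reaches from its median); that margin is on the change of level alone. Worked on this step, -24.3 kcal/mol less 6.1 kcal/mol makes -30.4 kcal/mol; the calculation at B3LYP-D3(BJ)/def2-SVP has -31.4 kcal/mol; the difference, 1.0 kcal/mol, is inside the margin.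

How often such an estimate holds was counted on some computed cases of the class; for further cases it may hold less often.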